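At the reactant end of the path, before any bond has started to change, there are two separate molecules with no bond between them. Written with labels on the reacting atoms, the whole step is `CC(=O)OC[C:3](=[C:1]=[O:4])[C:10](C)=[O:5].C[C:9]#[CH:7]>>CC(=O)OC[c:3]1[c:1](=[O:4])[c:9](C)[cH:7][o:5][c:10]1C`. The step drawn here, read from left to right, is a [4+2] cycloaddition of an alpha-oxoketene with an alkyne to a 4H-pyran-4-one.

Take the left-hand molecule. Its heart is a ketene: C3 is doubly bonded to C1, and C1 is doubly bonded to O4. C3 carries two further groups. One is an acetoxymethyl group, joined through its methylene carbon, and none of the bonds of its ester changes in this step. The other is an acetyl group, whose carbonyl carbon is C10 and whose carbonyl oxygen is O5; C10 also carries a methyl group. Reading along the chain gives O5, C10, C3, C1: four atoms in a row, with a double bond at O5-C10 and a double bond at C3-C1. O4 sits on C1, outside that chain.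

The right-hand molecule is propyne. C7 and C9 are the two carbons of its triple bond. C7 is the terminal carbon and carries a hydrogen; C9 carries the methyl group.

Now the bonds. Two bonds form, and both join the two molecules: O5-C7 is a new bond, and C1-C9 is a new bond. Nothing breaks as drawn. The rest is a shift of bond orders around the chain. O5-C10 drops to a single bond. C10-C3 rises to a double bond. C3-C1 drops to a single bond. C7-C9 drops from a triple bond to a double bond. O4 stays drawn as a carbonyl oxygen on C1.

The alkyne adds in one sense as drawn: its hydrogen-bearing carbon C7 goes to the oxygen O5, and its methyl-bearing carbon C9 goes to the ketene carbon C1. Follow the product round and the atoms come as O5, C7, C9, C1, C3, C10, then back to O5: a six-membered ring. On that ring, C10 carries the methyl group of the acetyl group, C3 the acetoxymethyl group, C1 the carbonyl oxygen O4, C9 the methyl group from propyne, and C7 its hydrogen. The two methyl groups stand on atoms that are not neighbours: C9 is bonded to C1 and C7, and C10 to C3 and O5.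

Counted from the complex of the two partners, the energies are electronic, at B3LYP-D3(BJ)/def2-SVP in the gas phase; how far a bond has come is measured by the share made of its change in Wiberg bond order from end to end of the path. This step's barrier is 25.7 kcal/mol and its reaction energy -58.4 kcal/mol. The saddle point in numbers: O5-C7 2.19 Å (bond order 0.20) and C1-C9 2.01 Å (bond order 0.38). There the two forming bonds have come 27% of their way on the mean; in its class, 244 steps computed alike, the median is 24% and eight of ten lie between 15% and 27%: this step lies at the upper edge of that span, within a point of its end. Cut in two at their median reaction energy, -58.4 kcal/mol, these steps part so: the more downhill half has its saddle points at a median of 23%, the other half at 25%: in this class the bonds have come less far at the saddle points of the more downhill steps; this step is of the more downhill half. Three classes, computed alike and ordered by their median reaction energies, each with that median and, behind it, the median of how far the bonds have come at its saddle points: this step's class, 244 steps: -58.4 kcal/mol, 24%; a Diels-Alder reaction of a 2-pyrone with an alkene, 34 steps: -13.6 kcal/mol, 40%; a 1,3-shift of a silyl group from nitrogen to oxygen, 90 steps: +4.7 kcal/mol, 50%. Of every 100 steps of this step's class 0 have the bond in O5-C7's place further along at the saddle point, 67 the one in C1-C9's place, and in 33 the two are level or no call can be made; in this step C1-C9 is the further along. A next step of this step's class has 9 points to allow for around the class's median: eight of ten or more of its steps keep within that; less far the more downhill that next step is. At the more reliable ωB97M-V/def2-TZVP the median reaction energy for the Diels-Alder reaction of a 2-pyrone with an alkene would be about -21 kcal/mol in place of -13.6 kcal/mol.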